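`C[CH2:4][C:7](=O)[CH:5](C)[CH:3]=O`

Four carbon atoms, C3, C4, C5 and C7, form the ring of reacting atoms at the saddle point, and every bond that changes lies among them. What has to be known before any number is trusted? To begin with, the step itself. The reactant is `C[CH2:4][C:7](=O)[CH:5](C)[CH:3]=O`. In it C7 is a ketone carbon, bonded on one side to the methylene carbon C4 of an ethyl group and on the other side to C5, which carries a methyl group and the aldehyde carbon C3.

The products are `C[CH:5]=[C:7]=O` and `C[CH2:4][CH:3]=O`. Reading one side against the other: C4-C7 breaks, C5-C3 breaks, and C4-C3 forms, so the ethyl group ends up on the aldehyde carbon. C5-C7 rises to a double bond, and C5 and C7 leave as the ketene. Two carbon-carbon bonds break and one forms in the same step.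

How high is the saddle point of such an exchange, and from where is the height counted? The convention comes before any energy: barriers are counted from the minimum at the reactant end of the path; unless something else is named they are given in electronic energy, in the gas phase, at B3LYP-D3(BJ)/def2-SVP. The saddle point and the minima on both sides were optimised at B3LYP-D3(BJ)/def2-SVP; the other two levels are single points on those structures.

A sceptic then asks what a barrier quoted at one level is worth for this saddle point. How much of the number belongs to the level? Take the shifts one level after another. For the second level the answer is plain: going from B3LYP-D3(BJ)/def2-SVP to M06-2X/def2-TZVP//B3LYP-D3(BJ)/def2-SVP, in electronic energy in the gas phase, moves the barrier, counted from the minimum at the reactant end of the path, by 0.0 kcal/mol, which counts as about the same. For the third level, going from B3LYP-D3(BJ)/def2-SVP to ωB97M-V/def2-TZVP//B3LYP-D3(BJ)/def2-SVP, in electronic energy in the gas phase, moves the barrier, counted from the minimum at the reactant end of the path, by 0.5 kcal/mol, which counts as about the same.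

Now the heights themselves, in the same order of levels. At the geometry's own level the calculation finds a barrier in electronic energy above the minimum at the reactant end of the path at B3LYP-D3(BJ)/def2-SVP in the gas phase that comes to 83.2 kcal/mol. The second level has a barrier in electronic energy above the minimum at the reactant end of the path at M06-2X/def2-TZVP//B3LYP-D3(BJ)/def2-SVP in the gas phase that comes to 83.2 kcal/mol. With the third level comes a barrier in electronic energy above the minimum at the reactant end of the path at ωB97M-V/def2-TZVP//B3LYP-D3(BJ)/def2-SVP in the gas phase that comes to 83.7 kcal/mol.

What remains open is where the path ends, at the minimum that holds the two products. There the geometry's own level yields a reaction energy of 23.7 kcal/mol in electronic energy between the minima at the two ends of the path at B3LYP-D3(BJ)/def2-SVP in the gas phase. The second level returns a reaction energy of 23.6 kcal/mol in electronic energy between the minima at the two ends of the path at M06-2X/def2-TZVP//B3LYP-D3(BJ)/def2-SVP in the gas phase. For the third level the result is a reaction energy of 23.9 kcal/mol in electronic energy between the minima at the two ends of the path at ωB97M-V/def2-TZVP//B3LYP-D3(BJ)/def2-SVP in the gas phase.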